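Look at the open-chain molecule `NC([CH2:6]O)[N:9]=[O:3]` and see what sits where. C6 carries a hydroxyl group and the hydrogen H6. Its neighbour is the carbon that bears an amino group and the nitroso group, whose atoms are N9 and O3. So N9 and C6 hang on the same carbon, one atom between them. With its labels the reactant is `NC([N:9]=[O:3])[CH2:6]O`, and the product is `N[C@@H]1[N@H+:9]([O-:3])[C@H:6]1O`.

What has to happen? C6-H6 breaks, N9-H6 forms and C6-N9 forms. The last of these closes a ring of three atoms in the product. As drawn, the ring nitrogen then has a formal positive charge and O3 a formal negative one.

What would you say from the drawings alone? A forecaster who saw only the structures reasoned that the product, a small ring with separated charges, should lie well above the open chain, so that the transition state should come late. The forecaster thought that the hydroxyl group on C6 would help H6 to leave in the manner of a hydride. It expected H6 to slide over to the nitroso nitrogen while the chain was still open, and it expected C6 to swing in and close the ring only afterwards. The path would then run in two stages over one transition state, with the hydrogen transfer first and the ring closure second. The forecaster argued that breaking a carbon-hydrogen bond, building the ring and separating charge with no partner nearby should make the barrier very high.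

Now walk along the computed path. Two conventions before anything else: the level is B3LYP-D3(BJ)/def2-SVP in the gas phase and the energies are given in electronic energy, unless something else is named; a barrier is counted from the minimum at the reactant end of the path. Also, the bond orders are of Wiberg's kind, in the IAO basis.

Where do the three atoms stand at the reactant end? In the calculation, 1% into the stretch of the path in which the bonds change, the electronic energy at B3LYP-D3(BJ)/def2-SVP in the gas phase stands at 11.1 kcal/mol above the minimum at the reactant end of the path; N9-H6 is 1.89 Å long (bond order 0.05), C6-N9 is 2.21 Å long (0.06), C6-H6 is 1.12 Å long (0.89).

Next, ask which bonds go with which. For the two bonds to H6, along the path C6-H6 and N9-H6 change together. For the ring bond, along the path C6-N9 lags behind N9-H6. Concerning the sequence, the blind forecast that C6-H6 would change before C6-N9 along the path holds: along the path C6-N9 lags behind C6-H6.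

Where on this stretch is the top? The optimised saddle point is easy to place: the transition state lies at 23% of the stretch of the path in which the bonds change. Three of the four named atoms make up the ring at that point, namely C6, H6 and N9, and O3 stays outside it. On the position, then, the blind forecast that the transition state would be late does not hold: judged by how far the bond changes have come, the transition state is central.

How high is the top? The path itself shows a barrier in electronic energy above the minimum at the reactant end of the path at B3LYP-D3(BJ)/def2-SVP in the gas phase that comes to 37.0 kcal/mol. A single-point energy on the same geometry yields a barrier in electronic energy above the minimum at the reactant end of the path at ωB97M-V/def2-TZVP//B3LYP-D3(BJ)/def2-SVP in the gas phase that comes to 46.7 kcal/mol. As to the height, the blind forecast of 55.0 kcal/mol for the barrier in electronic energy above the minimum at the reactant end of the path at B3LYP-D3(BJ)/def2-SVP in the gas phase lies 18.0 kcal/mol over the calculated value.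

Now go to the far end and look at the ring bond and at H6 once more. Near the product, 99% into the stretch of the path in which the bonds change, the electronic energy at B3LYP-D3(BJ)/def2-SVP in the gas phase stands at 23.7 kcal/mol above the minimum at the reactant end of the path; N9-H6 is 1.03 Å long (bond order 0.86), C6-N9 is 1.67 Å long (0.70), C6-H6 is 2.29 Å long (0.01).

And the form of the whole path? The blind forecast that the path would run in two stages holds: the path runs in two stages through a single transition state, with no minimum between them.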